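Question: how does the endo addition of a furyl-substituted aldehyde to an ester-bearing diene differ between the 3-furyl member and the 2-furyl member? The 3-furyl reaction as drawn is `CC(=O)O/[CH:2]=[CH:5]/[CH:8]=[CH2:3].c1cc(C[CH:1]=[O:7])co1>>CC(=O)O[C@@H:2]1[CH:5]=[CH:8][CH2:3][C@H:1](Cc2ccoc2)[O:7]1`. In the diene `[CH2:3]=[CH:8]/[CH:5]=[CH:2]/OC(C)=O`, C2 carries the oxygen of the ester group and C3 is the methylene end. Two bonds form, C3-C1 and C2-O7. The aldehyde `[O:7]=[CH:1]Cc1ccoc1` has a methylene group on its carbonyl carbon C1, and the furan ring hangs from that methylene. Its attachment carbon is one atom removed from the ring oxygen. The aldehyde `O=CCc1ccco1` is the one change: there the attachment carbon is bonded to the ring oxygen. The change therefore sits in the furan ring, which stands not on a reacting atom but on its neighbour.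

The forecaster reasoned that one methylene would pass this difference to the carbonyl only weakly. The forecaster thought the 2-furyl group slightly more donating through its side chain, which is probably mistaken: across a methylene it acts mainly by induction and is the more withdrawing group. On the forecaster's premise, that group should make the aldehyde marginally less electrophilic and its barrier slightly higher. The forecaster expected the two barriers to lie very close, with the 3-furyl member nominally the lower.

Now the barriers: here the level is ωB97M-V/def2-TZVP//B3LYP-D3(BJ)/def2-SVP in the gas phase, energies are told in electronic energy and a barrier is measured from the separated molecules, save where something else is named. The blind forecast that the two barriers would come out about the same does not hold: the barrier in electronic energy above the separated molecules at ωB97M-V/def2-TZVP//B3LYP-D3(BJ)/def2-SVP in the gas phase for the 2-furyl member, 18.1 kcal/mol, is lower than that for the 3-furyl member, 19.4 kcal/mol. Next the size of the gap: the blind forecast of 0.3 kcal/mol for the gap between the two barriers in electronic energy above the separated molecules at ωB97M-V/def2-TZVP//B3LYP-D3(BJ)/def2-SVP in the gas phase came out 1.0 kcal/mol too small. In the calculation, the barrier in electronic energy above the separated molecules at ωB97M-V/def2-TZVP//B3LYP-D3(BJ)/def2-SVP in the gas phase of the 3-furyl member lies 1.3 kcal/mol above that of the 2-furyl member.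

What do the two transition states look like? Charges are IAO charges and bond orders are Wiberg bond orders in the IAO basis, at B3LYP-D3(BJ)/def2-SVP. C1 is the reacting atom joined to the methylene. The bonds to ask about are C3-C1 and then C2-O7, along with the charges on the reacting atoms. The two members are about the same in the C3-C1 distance, the C2-O7 distance, the charge on C3, the charge on C2, the charge on C1 and the charge on O7, all at the transition state.

How evenly do the two bonds change within each member? C3-C1 is further along than C2-O7 at the transition state of the 2-furyl member, and at the transition state of the 3-furyl member, C2-O7 is less advanced than C3-C1. As for the position on the path, the transition state is early in both members.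

The step ends in the products `CC(=O)O[C@@H]1C=CC[C@H](Cc2ccoc2)O1` and `CC(=O)O[C@@H]1C=CC[C@H](Cc2ccco2)O1`, and the reaction energy in electronic energy between the separate, relaxed molecules of the two sides at ωB97M-V/def2-TZVP//B3LYP-D3(BJ)/def2-SVP in the gas phase for the 2-furyl member, -35.3 kcal/mol, and that for the 3-furyl member, -34.5 kcal/mol, are about the same. Finally, from the method of the geometries, the barrier in electronic energy above the separated molecules at B3LYP-D3(BJ)/def2-SVP in the gas phase for the 2-furyl member, 13.7 kcal/mol, and that for the 3-furyl member, 14.1 kcal/mol, are about the same.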